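`O=[N+]([O-])c1ccc([C@@:1]2(C(F)(F)F)[CH2:2][C:9](=O)[O:3]2)cc1`

Reacting atoms as drawn: C1 is a quaternary carbon carrying a trifluoromethyl group and a para-nitrophenyl group, and its other two bonds go to C2 and O3. C2 is a methylene carbon, with two hydrogens and bonds to C1 and C9. C9 is the lactone carbonyl carbon: it bears a double-bonded oxygen and no hydrogen, and it is joined to C2 and O3. O3 is the ring oxygen, bridging C1 and C9. The nitro group stands on the benzene ring, para to C1.

The reaction as drawn: `O=[N+]([O-])c1ccc([C@@:1]2(C(F)(F)F)[CH2:2][C:9](=O)[O:3]2)cc1>>O=[C:9]=[CH2:2].O=[N+]([O-])c1ccc([C:1](C(F)(F)F)=[O:3])cc1`. The step drawn here, read from left to right, is a [2+2] cycloreversion of a beta-lactone to a ketene and a carbonyl compound.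

The reactant is a single molecule with one four-membered lactone ring, running C1, C2, C9, O3 and back to C1. C1 has four different substituents, which makes it a stereocentre, and the drawing gives it a defined configuration. C2 and C9 each have one neighbour in the ring on either side, and the ring holds only single bonds.

Two opposite bonds of that ring are lost in this step. C2-C1 breaks. O3-C9 breaks. These two share no atom, so the ring opens into two separate pieces, C2 with C9 and C1 with O3. The two ring bonds that remain each change in the same step. C2-C9 rises to a double bond, and C1-O3 rises to a double bond.

The new molecules are ketene, where C9 now bears two double bonds, one to C2 and one to its oxygen, and a trifluoromethyl aryl ketone, where C1 is a planar-drawn carbonyl carbon with three neighbours and the stereocentre is gone.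

In this class one molecule passes through the saddle point; level, geometries and harmonic frequencies: B3LYP-D3(BJ)/def2-SVP; an ideal gas, 298.15 K, 1 atm; barriers count from the reactant at its lowest located minimum. The Gibbs free energy of activation is the electronic barrier plus the changes in zero-point energy and thermal enthalpy, plus the entropy term, which is minus the temperature times the change in entropy. This reaction's barrier: 53.1 kcal/mol in electronic energy, 49.9 kcal/mol in free energy; the correction is -3.2 kcal/mol. One molecule keeps its translation and nearly all its rotation: the entropy term alone comes to -0.8 kcal/mol. In the 166 reactions counted for this class the median correction is -3.4 kcal/mol, four in five from -4.2 kcal/mol to -2.7 kcal/mol; here it lies inside that range. What to try on a further reaction of the class: take off 3.4 kcal/mol, allow a margin of 0.8 kcal/mol; at least four cases in five stayed inside that. What the median correction gives here, 49.7 kcal/mol, misses the computed 49.9 kcal/mol by 0.2 kcal/mol: inside the margin.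

How often such an estimate holds was counted on some computed cases of the class; for further cases it may hold less often.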